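What happens, bond by bond, when this carbene meets this alkyne, and how high is the climb?

Let us begin with what the drawings already tell us. The carbene `[F:8][C:4][F:2]` is a single carbon, C4, that carries two fluorine atoms, F8 and F2, and nothing else. The alkyne `COC(C)(C)[C:7]#[CH:9]` has its triple bond between C7 and C9. C9 is the terminal carbon and bears a hydrogen. C7 is the internal carbon, and next to it sits a quaternary carbon with two methyl groups and a methoxy group. The whole step as drawn is `[F:8][C:4][F:2].COC(C)(C)[C:7]#[CH:9]>>COC(C)(C)[C:7]1=[CH:9][C:4]1([F:8])[F:2]`. As drawn, from left to right, this step is an addition of a singlet carbene to an alkyne (a cyclopropene forms). Its product `COC(C)(C)[C:7]1=[CH:9][C:4]1([F:8])[F:2]` has a three-membered ring. Reading the two sides against each other, you see that C4-C9 forms and C4-C7 forms. In the product as drawn, C4 is bonded to C7 and to C9, and a double bond joins C7 and C9.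

What would one expect from these structures alone? The forecaster reasoned that the two fluorines would tame the carbene. It reasoned that a triple bond would be a sluggish partner, so a real barrier should stand in the way. The forecaster expected the carbene to lean toward the terminal carbon C9, so C4-C9 should change before C4-C7. It thought that both bonds would form in one event, which should give a path with a single stage. The forecaster judged that a strongly exothermic step should reach its transition state early.

Now to the calculation, and to the path from the reactant end onward. What follows is electronic energy at B3LYP-D3(BJ)/def2-SVP in the gas phase, with each barrier counted from the complex of the two partners, wherever nothing else is named. The bond orders are of Wiberg's kind, in the IAO basis. Look at C4 and its distances to C9 and C7: the point at 1% of the stretch of the path in which the bonds change has an electronic energy at B3LYP-D3(BJ)/def2-SVP in the gas phase of 3.5 kcal/mol above the complex of the two partners, with 2.88 Å for C4-C9 (bond order 0.06), 2.59 Å for C4-C7 (0.07).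

Where does the transition state lie? The transition state lies at 42% of the stretch of the path in which the bonds change. The blind forecast that the transition state would be early holds: the two forming bonds have made 37% of their change in bond order at the transition state, on average: by that measure (under 40% early, over 60% late) it is early; where it lies on the way, in per cent of the stretch, is another measure. On the shape of the path, the blind forecast that the path would run in one stage holds: the path has a single stage.

How high is that transition state? The climb comes out as a 14.8 kcal/mol barrier at ωB97M-V/def2-TZVP//B3LYP-D3(BJ)/def2-SVP in the gas phase, in electronic energy, above the complex of the two partners. Beside it stands a 9.2 kcal/mol barrier at B3LYP-D3(BJ)/def2-SVP in the gas phase, in electronic energy, above the complex of the two partners. The blind forecast of 13.0 kcal/mol for the barrier in electronic energy above the complex of the two partners at B3LYP-D3(BJ)/def2-SVP in the gas phase proved 3.8 kcal/mol too high.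

Do C4-C9 and C4-C7 change together or one after the other? C4-C9 is half changed at 53% of the stretch of the path in which the bonds change, and C4-C7 is half changed at 46% of that stretch. The blind forecast that C4-C9 would change before C4-C7 along the path has the numbers leaning against it: they put C4-C7 ahead, though not by enough on every measure for a firm call.

Now look again at C4-C9 and C4-C7: the point at 75% of the stretch of the path in which the bonds change has an electronic energy at B3LYP-D3(BJ)/def2-SVP in the gas phase of 3.6 kcal/mol below the complex of the two partners, with 2.11 Å for C4-C9 (bond order 0.70), 1.47 Å for C4-C7 (1.00). The path goes on beyond the point at 75% of that stretch: the energy there is still 49.8 kcal/mol above the minimum at the product end of the path. The whole step has a -53.4 kcal/mol reaction energy at B3LYP-D3(BJ)/def2-SVP in the gas phase, in electronic energy, between the minima at the two ends of the path.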